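Student: In `C/[N:8]=[N:6]/[NH:4][CH2:7][C:2]#N>>C[N:8]([C:2]#N)/[N:6]=[NH+:4]\[CH2-:7]`, how does the cyano group get from the methylene carbon to the far nitrogen, and how high is the climb?

Tutor: Start with what the drawing shows. The reactant `C/[N:8]=[N:6]/[NH:4][CH2:7][C:2]#N` is a chain. N8 carries a methyl group and is doubly bonded to N6. N6 is singly bonded to N4, which bears a hydrogen. N4 is bonded to the methylene carbon C7, and C7 holds the cyano group through its carbon C2. In the product `[CH2-:7]/[NH+:4]=[N:6]\[N:8](C)[C:2]#N` the cyano group sits on N8 beside the methyl group. N4 keeps its hydrogen and is drawn with a positive formal charge, and C7 is drawn with a negative one. One bond forms, N8-C2. One bond breaks, C7-C2. The reacting atoms C2, C7, N4, N6 and N8 make up a ring of five atoms at the transition state.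

What would one expect from the structures alone? A forecaster who saw no numbers reasoned that the cyano carbon should accept electrons pushed toward N8 by the nitrogen chain. It reasoned that N8 would therefore bond to C2 at the outset. The forecaster thought the methylene carbanion a very poor leaving group, so that the carbon-carbon bond should give way only once the new bond was paying for it. The forecaster pictured a single transition state but expected the path to run in two recognisable stages. The forecaster judged the product very unfavourable, with its separated charges, and expected a transition state close to it, that is, late. The forecaster expected a large barrier, since a cyclic transition state, a broken carbon-carbon bond and a new carbanion should all cost energy.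

Now to the calculation. Two conventions come at the start. On the energies, what follows is electronic energy at B3LYP-D3(BJ)/def2-SVP in the gas phase wherever nothing else is named, with each barrier counted from the minimum at the reactant end of the path. On the bonds, by bond order is meant the Wiberg bond order in the IAO basis.

Follow the path from the reactant end and keep your eye on the two bonds at C2, the one to N8 and the one to C7. Close under the top of the profile, 74% into the stretch of the path in which the bonds change, the electronic energy at B3LYP-D3(BJ)/def2-SVP in the gas phase stands at 47.3 kcal/mol above the minimum at the reactant end of the path; N8-C2 is 1.46 Å long (bond order 0.94), C7-C2 is 2.08 Å long (0.40). Next look at the same two bonds at the end of the stretch, where the cyano group has changed hands: 100% into that stretch the energy stands at 42.0 kcal/mol; N8-C2 is 1.37 Å long (bond order 1.12), C7-C2 is 2.49 Å long (0.07).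

On the sequence of the two bonds: the blind forecast that N8-C2 would change before C7-C2 along the path holds: along the path C7-C2 lags behind N8-C2. As for how the path is divided, the forecast that the path would run in two stages does not hold: along the path the bonds change in one stage. The forecast that the transition state would be late holds: judged by how far the bond changes have come, the transition state is late.

That leaves the height. The path itself has a barrier in electronic energy above the minimum at the reactant end of the path at B3LYP-D3(BJ)/def2-SVP in the gas phase that comes to 47.9 kcal/mol. A single-point energy on the same geometries yields a barrier in electronic energy above the minimum at the reactant end of the path at ωB97M-V/def2-TZVP//B3LYP-D3(BJ)/def2-SVP in the gas phase that comes to 55.4 kcal/mol. Concerning the number, the blind forecast of 55.0 kcal/mol for the barrier in electronic energy above the minimum at the reactant end of the path at B3LYP-D3(BJ)/def2-SVP in the gas phase came out 7.1 kcal/mol too high.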